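`C[Si](C)(C)O[CH2:2][CH2:1][Se@@:4](C)=[O:6]`

The bonds to deal with here are H2-O6, which has to be made, and H2-C2 and C1-Se4, which have to be broken, in the reaction as drawn: `C[Si](C)(C)O[CH2:2][CH2:1][Se@@:4](C)=[O:6]>>C[Se:4][OH:6].C[Si](C)(C)O[CH:2]=[CH2:1]`. As drawn, from left to right, this step is a selenoxide syn elimination.

What do you have on the left? One molecule. Its selenium atom, Se4, carries three groups: a methyl group, the doubly bonded oxygen O6 and the methylene carbon C1. Se4 is also drawn as a stereocentre, with its configuration given. C1 is joined to C2, a second carbon with two hydrogens. One of those hydrogens is H2, the one you need to follow. C2 also carries an oxygen atom, and that oxygen is joined to a silicon atom bearing three methyl groups. You can therefore read the skeleton as a two-carbon chain with selenium at one end and the silyl ether oxygen at the other.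

Which atoms does the step touch? You are looking at H2, C2, C1, Se4 and O6. H2 and O6 are linked through C2, C1 and Se4. The silicon atom, its three methyl groups and the methyl group on Se4 keep all their bonds.

And what stands on the right? Two molecules. In the first, Se4 bears its methyl group and O6, Se4-O6 drops to a single bond, and O6 now bears the former H2. In the second, C2-C1 rises to a double bond, with C2 keeping the silyl ether oxygen and one hydrogen.

Gas phase, electronic energies, barriers from the reactant at its lowest located minimum; the geometries come from B3LYP-D3(BJ)/def2-SVP. The barrier of this step: 30.3 kcal/mol at M06-2X/def2-TZVP; 30.3 kcal/mol at ωB97M-V/def2-TZVP; the move, 0.0 kcal/mol. For that change the class's median is +0.9 kcal/mol over 35 steps computed alike; eight of ten lie between +0.4 kcal/mol and +1.1 kcal/mol; this step lies under the lower end of that span. In eight of ten or more of these steps the class's median, added to the barrier at M06-2X/def2-TZVP, gave the barrier at ωB97M-V/def2-TZVP to within 0.5 kcal/mol: on a next step of the class computed alike allow for that much. On this step itself 30.3 kcal/mol with the median added gives 31.2 kcal/mol, 0.9 kcal/mol from the 30.3 kcal/mol at ωB97M-V/def2-TZVP: outside that allowance; with nothing added the two barriers lie 0.0 kcal/mol apart; this step is one of the 35 steps counted.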